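The bonds to break in `CO[C:2]1=[CH:4][C@H:1]2[O:8][C:3](=O)[C@@H:9]1[C:11](OC)=[C:7]2C>>CO[c:2]1[cH:4][cH:1][c:7](C)[c:11](OC)[cH:9]1.O=[C:3]=[O:8]` are C9-C3 and C1-O8. The step drawn here, read from left to right, is a retro-Diels-Alder loss of carbon dioxide from the bicyclic adduct of a 2-pyrone and an alkyne.

The left side is one molecule, a bicycle with C1 and C9 as its bridgehead carbons, each carrying one hydrogen. Three bridges link them. One is the lactone unit: O8 is bonded to C1, C3 is bonded to C9, and C3 also carries a carbonyl oxygen. The second bridge is a carbon-carbon double bond between C4 and C2, with C4 on C1 and C2 on C9. The third is a carbon-carbon double bond between C7 and C11, with C7 on C1 and C11 on C9. C2 and C11 each carry a methoxy group, C7 carries a methyl group, and C4 carries a hydrogen.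

The right side is two molecules. Carbon dioxide consists of C3, O8 and the carbonyl oxygen, and O8-C3 rises to a double bond. The other product is a benzene ring made up of C1, C4, C2, C9, C11 and C7. In that ring, C9-C2, C9-C11, C4-C1 and C1-C7 gain double-bond character, and C2-C4 and C11-C7 are ring bonds.

All energies are electronic energies in the gas phase; both levels are run on one set of geometries, from B3LYP-D3(BJ)/def2-SVP; each reaction energy is taken between the separate, relaxed molecules of the two sides. This step's reaction energy is -46.6 kcal/mol at B3LYP-D3(BJ)/def2-SVP and -51.9 kcal/mol at B3LYP-D3(BJ)/def2-TZVP, a shift of -5.3 kcal/mol. Among the 367 steps counted for this class, the shift has a median of -5.2 kcal/mol, eight of ten from -6.1 kcal/mol to -4.8 kcal/mol; this step is among those counted and lies inside that span. As to a further step of the class, the estimate of the reaction energy at B3LYP-D3(BJ)/def2-TZVP is the value at B3LYP-D3(BJ)/def2-SVP less 5.2 kcal/mol; 0.9 kcal/mol is the margin, that span's farthest reach from its median; such a margin covers the move from one level to the other and says nothing of the error left at the second. Applied to this step, the rule turns -46.6 kcal/mol into -51.8 kcal/mol (less 5.2 kcal/mol); the value computed at B3LYP-D3(BJ)/def2-TZVP is -51.9 kcal/mol, a gap of 0.1 kcal/mol, inside the margin. On the same geometries the more reliable ωB97M-V/def2-TZVP gives this step a reaction energy of -43.3 kcal/mol.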